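`CCC[C:8]#[N+:1][S-:3].C1CC1[CH:7]=[CH2:2]>>CCC[C:8]1=[N:1][S:3][CH2:2][C@H:7]1C1CC1`

`CCC[C:8]#[N+:1][S-:3].CS[CH:7]=[CH2:2]>>CCC[C:8]1=[N:1][S:3][CH2:2][C@@H:7]1SC`

Each of the two reactions drawn here, read from left to right, is a 1,3-dipolar cycloaddition of a nitrile sulfide to an alkene.

Both reactions share the same nitrile sulfide: a propyl chain on C8, a triple bond C8-N1 and a terminal sulfur S3, drawn with a positive formal charge on N1 and a negative one on S3. Both also share the reacting part of the alkene, a double bond between C7, which bears one hydrogen and the varied group, and C2, a terminal methylene carbon. Two bonds form in each reaction: C8-C7 and S3-C2. None breaks. C7-C2 drops to a single bond, and C8-N1 drops from the triple bond as drawn to a double bond. The one change between the reactions is the group on C7, an atom that gains a bond: the cyclopropyl member carries a three-membered carbon ring joined through one ring carbon, and the methylthio member carries a methyl group joined through a sulfur atom. Each group stays whole. Each product is a neutral five-membered ring of C8, N1, S3, C2 and C7, with the propyl chain on C8 and the varied group on C7, now a stereocentre.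

Both members' barriers are counted from the separated molecules; at 1.0 kcal/mol or less a gap counts as too close to call; one set of geometries, from B3LYP-D3(BJ)/def2-SVP, serves both levels; the kind of energy and the medium stay the same throughout: electronic energy, in the gas phase. At B3LYP/def2-SVP, the cyclopropyl member has a barrier of 14.9 kcal/mol and the methylthio member one of 15.8 kcal/mol: 0.9 kcal/mol apart, and so too close to call. At B3LYP-D3(BJ)/def2-SVP the barrier is 6.7 kcal/mol for the cyclopropyl member and 5.6 kcal/mol for the methylthio member: the methylthio member has the lower one, by 1.1 kcal/mol. The barriers move by -8.2 kcal/mol for the cyclopropyl member and by -10.2 kcal/mol for the methylthio member between B3LYP/def2-SVP and B3LYP-D3(BJ)/def2-SVP; the gap between the two, counted as the methylthio member's barrier less the cyclopropyl member's, changes from +0.9 kcal/mol to -1.1 kcal/mol, by 2.0 kcal/mol. With 522 pairs of 364 reactions of this class counted, barriers move by 9.3 kcal/mol in the median, gaps by 0.6 kcal/mol, each taken without its sign; in eight of ten pairs the gap moves by 1.8 kcal/mol at most; among the 317 pairs with a called gap at B3LYP/def2-SVP the order is the same at B3LYP-D3(BJ)/def2-SVP for 227, the other way round for 8 and too close to call for 82; this pair is one of those counted. When a further pair of the class is taken up, the gap at B3LYP/def2-SVP carries over to B3LYP-D3(BJ)/def2-SVP as it is, within 1.8 kcal/mol in eight cases of ten; against a gap's 0.6 kcal/mol, a barrier's own median move is 9.3 kcal/mol: twice as much or more; how true either level is lies outside these numbers. The gap of this pair moves by 2.0 kcal/mol, which lies beyond the 1.8 kcal/mol of eight in ten; at B3LYP/def2-SVP the two are too close to call; at B3LYP-D3(BJ)/def2-SVP the methylthio member has the lower barrier.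

How often such an estimate holds was counted on some computed cases of the class; for further cases it may hold less often.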